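Which bonds have to be made in `CC(C)(C)/[CH:5]=[CH:4]/[CH:3]=[CH2:2].FC(F)[CH:6]=[O:1]>>CC(C)(C)[C@H:5]1[CH:4]=[CH:3][CH2:2][O:1][C@@H:6]1C(F)F`? Two bonds form, C5-C6 and C2-O1. No bond has to break outright, yet the drawing also changes elsewhere. C6-O1 drops to a single bond. C5-C4 and C3-C2 each drop to a single bond, and C4-C3 rises to a double bond. Now read the ends of the two molecules: C5 carries the tert-butyl group, C6 carries the difluoromethyl group, and C2 is the methylene end of the chain. The product is a ring of six atoms, closed through O1.

The step drawn here, read from left to right, is a hetero-Diels-Alder reaction of a diene with a heterodienophile.

What do you have between the two sides? At the saddle point the reacting atoms form a ring of six atoms, and the shape of this transition state is exo. The saddle point and the minima on both sides were optimised at B3LYP-D3(BJ)/def2-SVP. Every other level you meet today is a single point on those same structures. So what is still open? How high is the barrier at each level? Which way does each level shift it, and by how much? What energy separates the two sides of the reaction?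

One convention before any number: unless the sentence names something else, read every energy as electronic energy at B3LYP-D3(BJ)/def2-SVP in the gas phase and every barrier as measured from the separated molecules.

Take the shifts now, one level at a time, and keep the structures as they are. On the first single point, with B3LYP-D3(BJ)/def2-SVP as the reference, M06-2X/def2-TZVP//B3LYP-D3(BJ)/def2-SVP gives a barrier, counted from the separated molecules, that is 8.7 kcal/mol higher, in electronic energy in the gas phase. Now the second one. Next, with B3LYP-D3(BJ)/def2-SVP as the reference, PBE0-D3(BJ)/def2-TZVP//B3LYP-D3(BJ)/def2-SVP gives a barrier, counted from the separated molecules, that is 4.5 kcal/mol higher, in electronic energy in the gas phase. What does the third single point do? Here, with B3LYP-D3(BJ)/def2-SVP as the reference, ωB97M-V/def2-TZVP//B3LYP-D3(BJ)/def2-SVP gives a barrier, counted from the separated molecules, that is 9.1 kcal/mol higher, in electronic energy in the gas phase. The final level in the row has a basis set of its own. For this one, with B3LYP-D3(BJ)/def2-SVP as the reference, ωB97X-D/6-311+G(d,p)//B3LYP-D3(BJ)/def2-SVP gives a barrier, counted from the separated molecules, that is 8.6 kcal/mol higher, in electronic energy in the gas phase.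

And the barriers themselves, how high are they? You start from the reference, a barrier that comes to 18.0 kcal/mol above the separated molecules, in electronic energy at B3LYP-D3(BJ)/def2-SVP in the gas phase. In the same order of levels, the first single point yields a barrier that comes to 26.7 kcal/mol above the separated molecules, in electronic energy at M06-2X/def2-TZVP//B3LYP-D3(BJ)/def2-SVP in the gas phase. The second brings a barrier that comes to 22.5 kcal/mol above the separated molecules, in electronic energy at PBE0-D3(BJ)/def2-TZVP//B3LYP-D3(BJ)/def2-SVP in the gas phase. For the third you get a barrier that comes to 27.1 kcal/mol above the separated molecules, in electronic energy at ωB97M-V/def2-TZVP//B3LYP-D3(BJ)/def2-SVP in the gas phase. The final one yields a barrier that comes to 26.6 kcal/mol above the separated molecules, in electronic energy at ωB97X-D/6-311+G(d,p)//B3LYP-D3(BJ)/def2-SVP in the gas phase.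

Leave the saddle point now, and compare the two ends of the step. What separates the reactants from the product? You start once more from the reference, with a reaction energy that comes to -31.4 kcal/mol between the separate, relaxed molecules of the two sides, in electronic energy at B3LYP-D3(BJ)/def2-SVP in the gas phase. The first single point yields a reaction energy that comes to -30.9 kcal/mol between the separate, relaxed molecules of the two sides, in electronic energy at M06-2X/def2-TZVP//B3LYP-D3(BJ)/def2-SVP in the gas phase. The second brings a reaction energy that comes to -31.7 kcal/mol between the separate, relaxed molecules of the two sides, in electronic energy at PBE0-D3(BJ)/def2-TZVP//B3LYP-D3(BJ)/def2-SVP in the gas phase. For the third you get a reaction energy that comes to -30.4 kcal/mol between the separate, relaxed molecules of the two sides, in electronic energy at ωB97M-V/def2-TZVP//B3LYP-D3(BJ)/def2-SVP in the gas phase. The final one yields a reaction energy that comes to -29.8 kcal/mol between the separate, relaxed molecules of the two sides, in electronic energy at ωB97X-D/6-311+G(d,p)//B3LYP-D3(BJ)/def2-SVP in the gas phase.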